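I start with the drawing: `c1ccc(CC[C:8]#[CH:3])cc1.C1CO[BH:1]O1>>c1ccc(CC/[CH:8]=[CH:3]/[B:1]2OCCO2)cc1`. C3 is the end of the triple bond and carries one hydrogen. C8 is the inner carbon of that triple bond and carries a two-carbon chain that ends in a phenyl ring. B1 sits between two ring oxygens and carries H1. Partner A is `[CH:3]#[C:8]CCc1ccccc1`, which bears C3 and C8, and partner B is `[BH:1]1OCCO1`, which bears B1 and H1. The step drawn here, read from left to right, is a hydroboration of an alkyne by a free monomeric borane, boron and hydrogen adding to one side over four centres.

Now the bookkeeping, one bond at a time. C3-B1 forms. C8-H1 forms. B1-H1 breaks. C3-C8 is drawn triple on the left and double on the right. I have my list, and it leaves me four questions. Do these changes run in one stage or in several? How far has each bond come at the saddle point? Which partner gives electrons? How high is the pass, and where does the step end?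

I take the shape of the path straight away: along the path the bonds change in one stage. That gives me one saddle point to look at. Its optimised structure has 1.73 Å for C3-B1 and 1.71 Å for C8-H1 and 1.27 Å for B1-H1 at the transition state. I need the ends of the path beside those distances. On the left I note a B1-H1 distance of 1.20 Å at the reactant end of the path. On the right I note a C3-B1 distance of 1.54 Å at the product end of the path and a C8-H1 distance of 1.10 Å.

Next I grade the bonds, and I fix my terms for that. The bond orders are of Wiberg's kind, in the IAO basis and the charges are IAO charges, at B3LYP-D3(BJ)/def2-SVP. I begin with the bond to boron: C3-B1 stands at 56% of its change in bond order at the transition state. Now the bond that breaks: B1-H1 stands at 30% of its change in bond order. Now the new bond to hydrogen: C8-H1 stands at 18% of its change in bond order. I set the new carbon-boron bond against each of the others. Here at the transition state, C8-H1 is less advanced than C3-B1, and at the transition state, B1-H1 is less advanced than C3-B1. Where between the two ends does this structure lie? The saddle point is early, and the three forming and breaking bonds have made 34% of their change in bond order on average at the transition state.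

Now the electrons. I try the frontier orbitals for a direction: the gap from the HOMO of partner A to the LUMO of partner B at B3LYP-D3(BJ)/def2-SVP, 7.5 eV, and the gap from the HOMO of partner B to the LUMO of partner A at B3LYP-D3(BJ)/def2-SVP, 7.5 eV, are about the same. I turn to the charge on each partner. In the calculation, partner A has given up 0.25 e of charge at the transition state.

That leaves the energies, and I fix the convention for them. Unless the sentence names something else, read every energy as free energy (low modes after Grimme, 1 M) at ωB97M-V/def2-TZVP on geometries from B3LYP-D3(BJ)/def2-SVP in the gas phase and every barrier as measured from the complex of the two partners. The calculation gives a barrier of 36.8 kcal/mol above the complex of the two partners, in free energy (low modes after Grimme, 1 M) at ωB97M-V/def2-TZVP//B3LYP-D3(BJ)/def2-SVP in the gas phase. One question is open, the end of the step. Past the saddle point comes a reaction energy that comes to -39.7 kcal/mol between the minima at the two ends of the path, in free energy (low modes after Grimme, 1 M) at ωB97M-V/def2-TZVP//B3LYP-D3(BJ)/def2-SVP in the gas phase.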